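As drawn, the step joins the nitrone `C=[N+]([O-])CC` to a terminal alkyne: `CC[N+:1](=[CH2:6])[O-:2].FC(F)[C:5]#[CH:9]>>CC[N:1]1[CH2:6][C:5](C(F)F)=[CH:9][O:2]1`. The nitrone carries an ethyl group on N1, and its two reacting ends are the methylene carbon C6 and the oxygen O2. The alkyne has a hydrogen on C9 and the varied group on C5. That group is the difluoromethyl group in `[CH:9]#[C:5]C(F)F` and the 4-chlorophenyl ring in `[CH:9]#[C:5]c1ccc(Cl)cc1`. C6-C5 and O2-C9 are the new bonds, and they close a ring of five atoms: N1, C6, C5, C9 and O2. The one change thus sits directly on C5, an atom that gains a bond, and next to C9, the atom that takes up O2.

From the structures one would expect O2 to be the nucleophilic end of the nitrone, and the barrier should fall when C9 is made electron-poor. The forecaster reasoned that the difluoromethyl group would pull density out of the triple bond by induction and would make C9 the electrophilic site. The forecaster expected the 4-chlorophenyl ring to withdraw only weakly. It reasoned that conjugation would stabilise the aryl alkyne, and that part of this conjugation would have to be given up at C5 in the transition state. The forecaster expected the difluoromethyl member to react through the lower barrier, and it guessed a definite size for the gap.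

Here the level is ωB97M-V/def2-TZVP//B3LYP-D3(BJ)/def2-SVP in the gas phase, energies are told in electronic energy and a barrier is measured from the separated molecules, save where something else is named. The blind forecast that the difluoromethyl member would have the lower barrier holds: the barrier in electronic energy above the separated molecules at ωB97M-V/def2-TZVP//B3LYP-D3(BJ)/def2-SVP in the gas phase for the 4-chlorophenyl member, 14.1 kcal/mol, is higher than that for the difluoromethyl member, 9.1 kcal/mol. On the size of the gap, the blind forecast of 2.5 kcal/mol for the gap by which the difluoromethyl member would lie below the other, both barriers taken in electronic energy above the separated molecules at ωB97M-V/def2-TZVP//B3LYP-D3(BJ)/def2-SVP in the gas phase, came out 2.5 kcal/mol too small. In the calculation, the barrier in electronic energy above the separated molecules at ωB97M-V/def2-TZVP//B3LYP-D3(BJ)/def2-SVP in the gas phase of the 4-chlorophenyl member lies 5.0 kcal/mol above that of the difluoromethyl member. A second pair of barriers stands beside these: the barrier in electronic energy above the separated molecules at B3LYP-D3(BJ)/def2-SVP in the gas phase for the 4-chlorophenyl member, 9.4 kcal/mol, is higher than that for the difluoromethyl member, 3.5 kcal/mol.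

The step ends at `CCN1CC(C(F)F)=CO1` for the difluoromethyl member and at `CCN1CC(c2ccc(Cl)cc2)=CO1` for the 4-chlorophenyl member. For these two ends of the step, the reaction energy in electronic energy between the separate, relaxed molecules of the two sides at ωB97M-V/def2-TZVP//B3LYP-D3(BJ)/def2-SVP in the gas phase for the 4-chlorophenyl member, -49.2 kcal/mol, is higher than that for the difluoromethyl member, -55.8 kcal/mol.

At the saddle point the reacting atoms form a ring of five atoms in each member. The bond orders are of Wiberg's kind, in the IAO basis, at B3LYP-D3(BJ)/def2-SVP. The transition state is early in both members. The varied group stands on C5. The bond to ask about next is C6-C5, which forms at that carbon. The optimised structures show lengths of 2.23 Å for C6-C5 and 2.06 Å for O2-C9 at the transition state of the difluoromethyl member and lengths of 2.24 Å for C6-C5 and 1.99 Å for O2-C9 at the transition state of the 4-chlorophenyl member. The two members are about the same in the C6-C5 distance, the mean share of their change in bond order that the two forming bonds have made and the synchronicity, all at the transition state. Within each member, at the transition state of the difluoromethyl member, C6-C5 and O2-C9 are about equally far along, and at the transition state of the 4-chlorophenyl member, O2-C9 and C6-C5 are about equally far along.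

There remains O2-C9, the bond that closes at the carbon bearing hydrogen. For this bond the two saddle points stand in contrast: O2-C9 at the transition state of the difluoromethyl member, 2.06 Å, is longer than that bond at the transition state of the 4-chlorophenyl member, 1.99 Å. How does the barrier stand against the O2-C9 distance at the transition state?

In this pair the lower barrier in electronic energy above the separated molecules at ωB97M-V/def2-TZVP//B3LYP-D3(BJ)/def2-SVP in the gas phase goes with the longer O2-C9 distance at the transition state.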